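The reaction is drawn as `C=[C:7](C)[N:3](O)[CH2:1][N:8](C)C>>O[N:3]=[CH2:1].C=[C:7](C)[N:8](C)C`: N3 carries a hydroxyl group, the alkene carbon C7 and the methylene carbon C1, and N8 carries two methyl groups and the same C1. A carbon-nitrogen bond forms, two carbon-nitrogen bonds break and a carbon-nitrogen single bond becomes a double bond: this pattern the step shares with the other members of its class, steps that start from one molecule, all from a public data set, all recomputed alike. The sorting looks at the changing bonds and at which of them share an atom, at nothing beyond in the molecule; the members hold up to 10 non-hydrogen atoms.

The reactant is one open-chain molecule with no ring in its drawing. C1 bears two hydrogens beside its two nitrogens. C7 bears a methyl group and a doubly bonded methylene end beside N3, and no hydrogen. N8 carries no hydrogen, and the one hydrogen on a heteroatom is that of the hydroxyl group on N3. Two bonds break: C7-N3, which ties the alkene carbon to the nitrogen with the hydroxyl group, and N8-C1, which ties the dimethylamino nitrogen to the methylene carbon. At the saddle point N8, C7, N3 and C1 form a ring of four atoms. The step splits the one molecule in two. In `C=[C:7](C)[N:8](C)C`, an enamine, the new bond N8-C7 places the dimethylamino group on the alkene carbon. In `[CH2:1]=[N:3]O`, the oxime of formaldehyde, C1-N3 rises to a double bond, which leaves C1 a methylene end and N3 with the hydroxyl group as its one substituent.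

Geometries from B3LYP-D3(BJ)/def2-SVP; on them electronic energies in the gas phase, barriers from the minimum at the reactant end of the path. 64.0 kcal/mol at B3LYP-D3(BJ)/def2-SVP, 59.9 kcal/mol at ωB97M-V/def2-TZVP: this step's barrier moves by -4.1 kcal/mol between the two. The class's own record, 162 steps computed alike: a median move of +0.1 kcal/mol, eight of ten from -2.4 kcal/mol to +4.5 kcal/mol: this step lies under the lower end of that span. In the median the class hardly moves, by +0.1 kcal/mol: what matters is the allowance; the barrier at ωB97M-V/def2-TZVP of a next step computed alike is estimated by its barrier at B3LYP-D3(BJ)/def2-SVP with the class's median added, give or take 4.4 kcal/mol: it held in eight of ten or more of these steps. With nothing added this step's barriers at B3LYP-D3(BJ)/def2-SVP and at ωB97M-V/def2-TZVP lie 4.1 kcal/mol apart; the class's median added gives a sum of 64.1 kcal/mol, 4.2 kcal/mol away: within the allowance; for this one step adding the median widens the miss; the allowance is the greater distance from the median to an end of the span, so a step past the end nearer the median may still lie within it. This step is one of the 162 steps counted.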